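`C[C:7](=O)[O:4]O.N[CH:9]=[O:1]`

Notes to self on the ring first: at the saddle point the reacting atoms O4, C7, O1 and C9 form a ring of four atoms, and every bond that changes lies in it. The whole step is `C[C:7](=O)[O:4]O.N[CH:9]=[O:1]>>C[C:7](=O)[O:1][CH:9](N)[O:4]O`. The peracid `CC(=O)OO` meets formamide `NC=O` and the two end up as one molecule, `CC(=O)OC(N)OO`.

Reading the drawn structures: C7 is the acyl carbon of the peracid and carries O4, the inner oxygen of the hydroperoxy group. C9 is the formyl carbon and O1 its carbonyl oxygen. O4-C9 forms and C7-O1 forms. C7-O4 breaks. C9-O1 drops to a single bond. So the acetyl group passes from O4 to O1, while the hydroperoxy group lands on C9, which keeps its amino group and its hydrogen.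

The saddle point and the minima on both sides were optimised at B3LYP-D3(BJ)/def2-SVP; the other levels are single points on those structures.

Questions to keep open. How high is the barrier of this four-atom exchange? What does the dispersion term do to it? What does going to the other level do?

Convention for the energies: barriers are counted from the separated molecules; unless something else is named they are given in electronic energy, in the gas phase, at B3LYP-D3(BJ)/def2-SVP.

Shifts before absolute values. For the dispersion term, at B3LYP-D3(BJ)/def2-SVP, in electronic energy, the D3(BJ) dispersion term lowers the barrier, counted from the separated molecules, by 4.2 kcal/mol. Then the change of level: set against B3LYP-D3(BJ)/def2-SVP, ωB97M-V/def2-TZVP//B3LYP-D3(BJ)/def2-SVP raises the barrier, counted from the separated molecules, by 3.7 kcal/mol, both in electronic energy in the gas phase.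

Now the barriers themselves, for this one saddle point: keeping the structures of the saddle point and of the minima on both sides as B3LYP-D3(BJ)/def2-SVP gave them, the barrier in electronic energy above the separated molecules in the gas phase is 34.0 kcal/mol at B3LYP-D3(BJ)/def2-SVP, 38.2 kcal/mol at B3LYP/def2-SVP and 37.7 kcal/mol at ωB97M-V/def2-TZVP.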